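The reaction `C[C:8]#[N+:6][CH2-:7].N#CC[N:2]=[CH2:1]>>C[C:8]1=[N:6][CH2:7][N:2](CC#N)[CH2:1]1` asks for two new bonds, C8-C1 and C7-N2, and for none to break. The step drawn here, read from left to right, is a 1,3-dipolar cycloaddition of a nitrile ylide to an imine. Partner A is `[CH2-:7][N+:6]#[C:8]C`, which bears N6, C7 and C8, and partner B is `[CH2:1]=[N:2]CC#N`, which bears C1 and N2. In partner A, C7 is a methylene end with a formal negative charge, joined to N6, which has a formal positive charge and a triple bond to C8; C8 carries a methyl group. In partner B, the methylene end C1 is double-bonded to N2, and N2 carries a cyanomethyl group. C8 is joined to C1 and C7 is joined to N2, so a ring closes. C1-N2 drops to a single bond, and the triple bond of partner A becomes a double bond. The product `CC1=NCN(CC#N)C1` holds a five-membered ring.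

These structures raise several questions. How close have the reacting atoms come at the transition state, and how far has each new bond progressed? Do electrons pass between the partners, and in which direction? What does it cost to bend each partner into shape, and how high is the resulting barrier?

The optimised saddle point has C8-C1 at 2.21 Å and C7-N2 at 2.61 Å at the transition state. For comparison, the path ends with C8-C1 at 1.52 Å at the product end of the path and C7-N2 at 1.47 Å. Charges are IAO charges and bond orders are Wiberg bond orders in the IAO basis, at B3LYP-D3(BJ)/def2-SVP. In these terms, C8-C1 has covered 32% of the way to its product bond order at the transition state, and C7-N2 has covered 18% of the way to its product bond order. On average the two forming bonds stand at 25% of their change in bond order. The calculation assigns the two new bonds a synchronicity of 0.72 at the transition state. Among the bonds already present in the partners are C1-N2 with a bond order of 1.66 at the transition state and C7-N6 with a bond order of 1.53. The transition state is early.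

Which partner gives up electrons on the way to this point? Partner A has given up 0.23 e of charge at the transition state, and partner B has taken up 0.23 e of charge at the transition state. What happens to the charges on C7 and N2? The methylene end of partner A runs from a charge of -0.31 e on C7 at the reactant end of the path to a charge of -0.21 e on C7 at the transition state. The nitrogen of partner B runs from a charge of -0.25 e on N2 at the reactant end of the path to a charge of -0.35 e on N2 at the transition state.

The energetic questions come next. Energies are given in electronic energy at ωB97M-V/def2-TZVP//B3LYP-D3(BJ)/def2-SVP in the gas phase, unless something else is named, and a barrier is counted from the complex of the two partners. Each partner has to be bent into its geometry at the saddle point, and the electronic distortion energy of partner A at B3LYP-D3(BJ)/def2-SVP in the gas phase, 8.4 kcal/mol, is larger than that of partner B, 6.7 kcal/mol. Once the distorted partners are allowed to interact, the calculation finds an electronic interaction energy of -17.5 kcal/mol between the two distorted partners at the transition state at B3LYP-D3(BJ)/def2-SVP in the gas phase. How high is the climb for the whole step? The computed path has a barrier of 5.5 kcal/mol in electronic energy above the complex of the two partners at ωB97M-V/def2-TZVP//B3LYP-D3(BJ)/def2-SVP in the gas phase. Where does the step end? The five-membered ring lies at the close of the path, with a reaction energy in electronic energy between the minima at the two ends of the path at ωB97M-V/def2-TZVP//B3LYP-D3(BJ)/def2-SVP in the gas phase that comes to -66.6 kcal/mol.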